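In `CO[C:6](=[CH2:2])/[CH:8]=[CH:5]/OC(C)=O.[CH2:9]=[CH2:7]>>CO[C:6]1=[CH:8][C@@H:5](OC(C)=O)[CH2:7][CH2:9][CH2:2]1`, the groups on and next to the reacting atoms can be read from the drawing. C5 carries an acetoxy group and one hydrogen, and C2 is a methylene end; C6, next to C2, carries a methoxy group, and C8, between C6 and C5, carries one hydrogen. The step drawn here, read from left to right, is a Diels-Alder reaction. The left side holds two molecules. One is the diene `[CH2:2]=[C:6](/[CH:8]=[CH:5]/OC(C)=O)OC`, with a chain of four carbons in the order C2, C6, C8, C5, and with double bonds C2-C6 and C8-C5 joined through the single bond C6-C8. The other is ethene, `[CH2:9]=[CH2:7]`, whose carbons C9 and C7 each carry two hydrogens. The right side holds one molecule, `CO[C:6]1=[CH:8][C@@H:5](OC(C)=O)[CH2:7][CH2:9][CH2:2]1`, with a ring of six carbons. Two bonds are new: C2-C9 joins the methylene end of the diene to one ethene carbon, and C5-C7 joins the acetoxy-bearing carbon to the other. C2-C6, C8-C5 and C9-C7 each drop to a single bond, and C6-C8 rises to a double bond, which places the methoxy group on a ring double bond. C5 is drawn as a stereocentre in the product. Reaction energies are differences between the separate, relaxed molecules of the two sides; the comparison is of electronic energies in the gas phase; one set of geometries, optimised at B3LYP-D3(BJ)/def2-SVP, serves both levels. This step's reaction energy reads -42.6 kcal/mol at B3LYP/def2-SVP and -49.4 kcal/mol at B3LYP-D3(BJ)/def2-SVP, a shift of -6.8 kcal/mol. In this class, with 4,069 steps counted, the median shift is -9.3 kcal/mol and eight of ten fall between -11.3 kcal/mol and -7.7 kcal/mol; among those counted, this step lies over that span. On a further step of the class, the estimate of the reaction energy at B3LYP-D3(BJ)/def2-SVP is the value at B3LYP/def2-SVP less 9.3 kcal/mol, give or take 2.0 kcal/mol (how far the span above reaches from its median); the margin tells how well the one level can stand in for the other in this class, not how accurate either is. Applied to this step, the rule turns -42.6 kcal/mol into -51.9 kcal/mol (less 9.3 kcal/mol); the value computed at B3LYP-D3(BJ)/def2-SVP is -49.4 kcal/mol; 2.5 kcal/mol apart, outside the margin.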